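Question: for the ring closure between `[CH:3]#[N+:1][CH2-:6]` and `O=[N+]([O-])/[CH:2]=[CH:8]/C1CC1`, how high is the barrier, and by how much does the number differ from one level of theory to another?

Answer. Two bonds have to be made: C3-C2 forms and C6-C8 forms. No bond is broken. The labelled reaction is `[CH:3]#[N+:1][CH2-:6].O=[N+]([O-])/[CH:2]=[CH:8]/C1CC1>>O=[N+]([O-])[C@@H:2]1[CH:3]=[N:1][CH2:6][C@H:8]1C1CC1`. In `[CH:3]#[N+:1][CH2-:6]` the nitrogen N1 stands between the two carbon ends C3 and C6; it carries the formal positive charge, and C6 carries the formal negative charge. In `O=[N+]([O-])/[CH:2]=[CH:8]/C1CC1` the carbon C2 bears the nitro group and the carbon C8 bears the cyclopropyl ring. C2-C8 drops to a single bond, and C3-N1 drops from a triple to a double bond. The product `O=[N+]([O-])[C@@H:2]1[CH:3]=[N:1][CH2:6][C@H:8]1C1CC1` holds a ring of five atoms, made up of C2, C3, N1, C6 and C8, with the nitro group and the cyclopropyl ring on neighbouring carbons, and it carries no formal charge on the atoms of that ring.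

The saddle point and the minima on both sides were optimised at B3LYP-D3(BJ)/def2-SVP in the gas phase; whatever else is named below is a single point on those structures. What is open at this stage? How high is the climb from the two molecules to the saddle point, how much energy does the ring closure set free, and what does each of the other levels make of the same step?

A convention comes before any energy: what follows is electronic energy at B3LYP-D3(BJ)/def2-SVP in the gas phase wherever nothing else is named, with each barrier counted from the separated molecules. With the geometry's own level, the calculation finds a 0.8 kcal/mol barrier in electronic energy above the separated molecules at B3LYP-D3(BJ)/def2-SVP in the gas phase. The closure to the product comes with a reaction energy of -67.2 kcal/mol in electronic energy between the separate, relaxed molecules of the two sides at B3LYP-D3(BJ)/def2-SVP in the gas phase.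

Now come the single points, taken basis set by basis set. For the first of them the result is a 0.4 kcal/mol barrier in electronic energy above the separated molecules at M06-2X/6-31G(d)//B3LYP-D3(BJ)/def2-SVP in the gas phase. Set against the geometry's own level, in electronic energy in the gas phase, the change from B3LYP-D3(BJ)/def2-SVP to M06-2X/6-31G(d)//B3LYP-D3(BJ)/def2-SVP moves the barrier, counted from the separated molecules, by 0.4 kcal/mol, which counts as about the same. Here the ring closure has a reaction energy of -76.8 kcal/mol in electronic energy between the separate, relaxed molecules of the two sides at M06-2X/6-31G(d)//B3LYP-D3(BJ)/def2-SVP in the gas phase.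

Next in the row stands a 1.3 kcal/mol barrier in electronic energy above the separated molecules at M06-2X/6-311+G(d,p)//B3LYP-D3(BJ)/def2-SVP in the gas phase. As for the shift, in electronic energy in the gas phase, the change from B3LYP-D3(BJ)/def2-SVP to M06-2X/6-311+G(d,p)//B3LYP-D3(BJ)/def2-SVP moves the barrier, counted from the separated molecules, by 0.5 kcal/mol, which counts as about the same. The product side is given as a reaction energy of -72.4 kcal/mol in electronic energy between the separate, relaxed molecules of the two sides at M06-2X/6-311+G(d,p)//B3LYP-D3(BJ)/def2-SVP in the gas phase.

The remaining single points yield a 3.3 kcal/mol barrier in electronic energy above the separated molecules at M06-2X/def2-TZVP//B3LYP-D3(BJ)/def2-SVP in the gas phase. For the way to the product they yield a reaction energy of -69.4 kcal/mol in electronic energy between the separate, relaxed molecules of the two sides at M06-2X/def2-TZVP//B3LYP-D3(BJ)/def2-SVP in the gas phase. For the barrier, in electronic energy in the gas phase, the change from B3LYP-D3(BJ)/def2-SVP to M06-2X/def2-TZVP//B3LYP-D3(BJ)/def2-SVP raises the barrier, counted from the separated molecules, by 2.4 kcal/mol.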